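`C[C:2]1=[C:7](Cc2ccccc2)[C:8](=O)[C:5](=[O:9])[N:1]1C`

The reactant holds a five-membered ring. Its atoms are N1, C2, C7, C8 and C5. N1 carries a methyl group, C2 carries a methyl group as well, and C7 carries the benzyl group. C2 and C7 are joined by the ring's carbon-carbon double bond. C8 and C5 are adjacent carbonyl carbons, and O9 is the oxygen on C5. C5 is bonded to N1 on one side and to C8 on the other. The step as drawn is `C[C:2]1=[C:7](Cc2ccccc2)[C:8](=O)[C:5](=[O:9])[N:1]1C>>C/[C:2]([C:7](Cc1ccccc1)=[C:8]=O)=[N:1]\C.[C-:5]#[O+:9]`. Both bonds to C5 break, N1-C5 and C5-C8, and C5 leaves with O9 as carbon monoxide. The step drawn here, read from left to right, is a loss of carbon monoxide from a pyrrole-2,3-dione to an imidoylketene.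

From these structures one would expect the two breaking bonds to behave differently. The forecaster reasoned that C5-C8 should give way first, as a bond between two carbonyl carbons. It thought N1-C5 would resist longer as an amide bond strengthened by donation from the nitrogen lone pair. A path in two stages would therefore be expected, with N1-C5 giving way in a second stage once C5-C8 was largely gone. The forecaster judged the step to be clearly uphill, and it concluded that the transition state would be late. The forecaster argued that forcing conditions would be needed, and it guessed a figure for the barrier on that ground.

The path can now be followed from the reactant end. Energies are given in electronic energy at B3LYP-D3(BJ)/def2-SVP in the gas phase, unless something else is named, and a barrier is counted from the minimum at the reactant end of the path. Throughout, by bond order is meant the Wiberg bond order in the IAO basis. The bonds to watch are N1-C5 and C5-C8: 2% into the stretch of the path in which the bonds change, the electronic energy at B3LYP-D3(BJ)/def2-SVP in the gas phase stands at 9.1 kcal/mol above the minimum at the reactant end of the path; N1-C5 is 1.41 Å long (bond order 1.09), C5-C8 is 1.71 Å long (0.78).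

How high is the saddle point? The calculation gives a barrier in electronic energy above the minimum at the reactant end of the path at B3LYP-D3(BJ)/def2-SVP in the gas phase that comes to 50.7 kcal/mol. Beside it stands a barrier in electronic energy above the minimum at the reactant end of the path at ωB97M-V/def2-TZVP//B3LYP-D3(BJ)/def2-SVP in the gas phase that comes to 47.7 kcal/mol. For the height of the climb, the blind forecast of 40.0 kcal/mol for the barrier in electronic energy above the minimum at the reactant end of the path at B3LYP-D3(BJ)/def2-SVP in the gas phase was 10.7 kcal/mol too low.

Where does the transition state lie? The transition state comes at 60% of the stretch of the path in which the bonds change. The blind forecast that the transition state would be late holds: judged by how far the bond changes have come, the transition state is late. And the shape of the path? The forecast that the path would run in two stages does not hold: the path has a single stage.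

Do N1-C5 and C5-C8 change together or one after the other? N1-C5 reaches half of its change at 40% of the stretch of the path in which the bonds change, and C5-C8 reaches half of its change at 41% of that stretch. The blind forecast that C5-C8 would change before N1-C5 along the path stays open: the calculation does not settle it.

Once again the lengths of N1-C5 and C5-C8 are the thing to read: 98% into the stretch of the path in which the bonds change, the electronic energy at B3LYP-D3(BJ)/def2-SVP in the gas phase stands at 46.9 kcal/mol above the minimum at the reactant end of the path; N1-C5 is 2.49 Å long (bond order 0.12), C5-C8 is 2.83 Å long (0.03). At 98% of that stretch the path is not yet at its end: the energy there lies 4.4 kcal/mol above the minimum at the product end of the path. The step carries a 42.5 kcal/mol reaction energy in electronic energy between the minima at the two ends of the path at B3LYP-D3(BJ)/def2-SVP in the gas phase. This step's reaction energy is better taken from ωB97M-V/def2-TZVP, which on the same geometries gives +33.7 kcal/mol.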